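Which bonds have to be made and broken in `CCC(=O)[N-:9][N+:5](C)=[CH2:6].Cl[C:3]#[CH:4]>>CCC(=O)[N:9]1[N:5](C)[CH2:6][C:3](Cl)=[CH:4]1`? The step drawn here, read from left to right, is a 1,3-dipolar cycloaddition of an azomethine imine to an alkyne. The bonds to make are C6-C3 and N9-C4. On the left stand two separate molecules. The azomethine imine `[CH2:6]=[N+:5](C)[N-:9]C(=O)CC` is an open chain: N9 carries a formal negative charge and a propanoyl group, attached through its carbonyl carbon; N5 carries a formal positive charge and a methyl group; and C6 is a methylene end, joined to N5 by a double bond. In the other molecule, chloroacetylene `[CH:4]#[C:3]Cl`, a triple bond joins C3 and C4, with the chlorine on C3 and the hydrogen on C4. The product is `CCC(=O)[N:9]1[CH:4]=[C:3](Cl)[CH2:6][N:5]1C`. The two new bonds close a five-membered ring. The methylene carbon C6 is now tied to the chlorine-bearing C3, and the hydrogen-bearing C4 is tied to N9, which now has three bonds, to N5, C4 and the carbonyl carbon. C6-N5 drops to a single bond. C3-C4, a triple bond in the alkyne, stands as a double bond in the ring. No pair of atoms comes apart altogether. The formal charges on N9 and N5 are gone, and the product is neutral. By reaction energy is meant the difference between the separate, relaxed molecules of the two sides; the comparison is of electronic energies in the gas phase; the two levels differ in how the energy is computed, not in the structures: the geometries are those of B3LYP-D3(BJ)/def2-SVP. The reaction energy of this step is -62.1 kcal/mol at B3LYP/def2-SVP, -69.3 kcal/mol at B3LYP-D3(BJ)/def2-SVP: the reaction energy shifts by -7.2 kcal/mol. Within the class, over 137 counted steps, the median shift is -7.9 kcal/mol, with eight of ten between -9.4 kcal/mol and -6.8 kcal/mol; this step, one of those counted, lies inside that span. For a further step of this class, take 7.9 kcal/mol off the value at B3LYP/def2-SVP, and the result estimates that step's reaction energy at B3LYP-D3(BJ)/def2-SVP, with a margin of 1.5 kcal/mol (how far that span reaches from its median); the margin is on the shift between the two levels alone, not on how accurate either level is. For this step the rule yields -62.1 kcal/mol less 7.9 kcal/mol, that is -70.0 kcal/mol; the calculation at B3LYP-D3(BJ)/def2-SVP has -69.3 kcal/mol; the two values lie 0.7 kcal/mol apart, inside the margin.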